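The question asks which bonds change between the two sides of `C[C:1]([CH3:4])=[C:7](C)[N-:5][N+:10]#[C:2]C(F)(F)F>>C[C:1](=[CH2:4])/[C:7](C)=[N:5]\[N:10]=[CH:2]\C(F)(F)F`, and how the reaction energy of that step is corrected. On the left side, `C[C:1]([CH3:4])=[C:7](C)[N-:5][N+:10]#[C:2]C(F)(F)F`, the receiving carbon C2 carries the trifluoromethyl group and bears no hydrogen, and its neighbour N10 holds a positive formal charge. The donating carbon C4 is a methyl carbon that carries H4, and the vinyl carbon C1 bears it. On the right side, `[CH2:4]=[C:1](C)/[C:7](C)=[N:5]\[N:10]=[CH:2]\C(F)(F)F`, C2 carries the former H4 beside the trifluoromethyl group, and C4 is a methylene end.

The step drawn here, read from left to right, is a [1,6] shift of hydrogen from a methyl group, cis to the dipole on the far carbon of the vinyl group, to the nitrile carbon of an N-vinyl nitrile imine, giving an azine.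

This shift is one of two rival steps of this nitrile imine, and this calculation does not show it to beat the other, ring closure to a 4H-pyrazole.

Counting along the chain from C4 through C1, C7, N5 and N10 to C2 gives six atoms, with H4 on the first of them on the left side and on the sixth on the right side. H4-C2 forms and H4-C4 breaks; these are the only sigma bonds drawn as made or lost. C4-C1 rises to a double bond. C7-N5 rises to a double bond. C1-C7 drops to a single bond. The triple bond at C2 is drawn as a double bond to N10 on the right side. The negative formal charge stands on N5 on the left side, and the right side bears no formal charge on any atom. Both sides are neutral overall.

The class is one in which one molecule becomes another; energies, geometries and harmonic frequencies alike come from B3LYP-D3(BJ)/def2-SVP, gas phase; each reaction energy is the difference between the reactant and the product, each at its lowest located minimum: what the product side has, less what the reactant side has; the free energies refer to 298.15 K and to ideal gases at 1 atm each; by the entropy term is meant minus the temperature times the step's change of entropy: plus where entropy falls, minus where it rises. A correction of +0.5 kcal/mol leads from this step's reaction energy of -21.7 kcal/mol in electronic energy to -21.2 kcal/mol in free energy. As many molecules come out as went in, so free motion is neither won nor lost to speak of: the entropy term alone comes to +0.7 kcal/mol; beside the entropy term stands -0.2 kcal/mol of zero-point energy and thermal enthalpy. For the 17,607 computed steps of whatever class in which one molecule becomes another, the largest with 26 non-hydrogen atoms, the corrections have their median at +0.1 kcal/mol; -1.6 kcal/mol to +3.1 kcal/mol holds four in five; for a step whose class is not counted, that gives the rule by the count of molecules: the electronic reaction energy as it stands, margin 3.0 kcal/mol. In this one class 99 steps are counted: median correction +1.4 kcal/mol, four fifths of them between +0.6 kcal/mol and +2.5 kcal/mol; this step lies under that range. The class's own rule puts the reaction energy in free energy of a further step of the class at its electronic reaction energy plus 1.4 kcal/mol, margin 1.1 kcal/mol, the greatest distance from the median inside that range; at least four in five of the counted steps lie within it; it is the correction's spread that the margin measures: how accurate the reaction energy is at this level is another matter; a class whose margin is over half of its median (1.1 kcal/mol on 1.4 kcal/mol) settles the correction's sign in four cases of five and leaves its size between +0.6 kcal/mol and +2.5 kcal/mol: the sign carries over, the amount does not. This step by the count of molecules: -21.7 kcal/mol unchanged, against -21.2 kcal/mol from the calculation, a gap of 0.5 kcal/mol, inside the count's margin of 3.0 kcal/mol. By the class's median, -21.7 kcal/mol plus 1.4 kcal/mol, the estimate for this step is -20.3 kcal/mol: a gap of 0.9 kcal/mol to the computed -21.2 kcal/mol, inside the class's margin of 1.1 kcal/mol; here the rule by the count of molecules comes nearer; a step beyond the end of the class's range that lies nearer the median can still lie inside the class's margin, which is that range's longer side. With the geometries unchanged, a better level, ωB97M-V/def2-TZVP, gives this step an electronic reaction energy of -29.4 kcal/mol.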